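Which bonds change in this step, and how far is its reaction energy corrected?

Read the groups off the drawing: `C/[N:8]=[CH:5]/[CH-:9][N+:4]#[C:7]c1cccc([N+](=O)[O-])c1>>C[n:8]1[cH:5][cH:9][n:4][c:7]1-c1cccc([N+](=O)[O-])c1`. As drawn, from left to right, this step is a ring closure of a C-imidoyl nitrile ylide to an imidazole.

Start at the two ends of the open chain on the left. The end atom N8 carries a methyl group, and the other end atom, C7, carries a phenyl ring with a nitro group in the meta position. Between these ends the chain runs from N8 through C5, C9 and N4 to C7, with a double bond at C5-N8 and a triple bond at C7-N4. C5 and C9 each bear one hydrogen. The chain also holds formal charges: minus on C9 and plus on N4. Those two charges are gone on the right.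

The molecule on the right is an imidazole, a five-membered ring with two nitrogens. All five ring atoms come from the chain of the reactant. The one new bond on the product side is C7-N8, which closes the ring by joining the two ends of the chain. The drawing marks no bond as broken. With localised bonds drawn in the ring, C5-N8 drops to a single bond and C9-C5 rises to a double bond, while C7-N4 goes from a triple bond to a double bond. Through the new bond, the atom with the methyl group and the atom with the aryl ring are direct neighbours in the imidazole.

Geometries, harmonic frequencies and energies are all computed at B3LYP-D3(BJ)/def2-SVP in the gas phase; the class is one in which one molecule becomes another; each reaction energy is the difference between the reactant and the product, each at its lowest located minimum: what the product side has, less what the reactant side has; free energies are for ideal gases at 298.15 K, each species at 1 atm; the entropy term of a correction is minus that temperature times the change of entropy, so a loss of entropy gives it a plus sign. This step's reaction energy: -60.0 kcal/mol in electronic energy, -54.9 kcal/mol in free energy; the correction is +5.1 kcal/mol. Of this correction +2.2 kcal/mol is zero-point energy and thermal enthalpy and +2.9 kcal/mol the entropy term. Over 17,607 computed steps of every class in which one molecule becomes another (up to 26 non-hydrogen atoms), the corrections have +0.1 kcal/mol as their median, and four in five of them lie from -1.6 kcal/mol to +3.1 kcal/mol; for a step whose class is not counted, that gives the rule by the count of molecules: the electronic reaction energy as it stands, margin 3.0 kcal/mol. Taken by itself, this class has 77 counted steps with a median correction of +4.9 kcal/mol, and +3.8 kcal/mol to +5.8 kcal/mol holds four in five; the step told here stands inside that range. For a further step of the class: add 4.9 kcal/mol to its electronic reaction energy to obtain the one in free energy; margin 1.1 kcal/mol, that range's farthest reach from its median, which covers at least four in five of the counted steps; a margin here is on the correction alone, not on the reaction energy's own accuracy. This step by the count of molecules: -60.0 kcal/mol unchanged, against -54.9 kcal/mol from the calculation, a gap of 5.1 kcal/mol, outside the count's margin of 3.0 kcal/mol. By the class's rule the estimate is -60.0 kcal/mol plus 4.9 kcal/mol, or -55.1 kcal/mol: a gap of 0.2 kcal/mol to the computed -54.9 kcal/mol, inside that rule's margin of 1.1 kcal/mol; here the class's rule comes nearer. For steps of this kind the more reliable ωB97M-V/def2-TZVP puts the electronic reaction energy about 7 kcal/mol lower than B3LYP-D3(BJ)/def2-SVP does, which would make it about -67 kcal/mol for this step.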